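`CC(C)/[CH:7]=[S+:8]/[O-:5].C/[CH:3]=[CH:1]/C=O>>CC(C)[C@H:7]1[S:8][O:5][C@H:3](C)[C@H:1]1C=O`

`CC(C)/[CH:7]=[S+:8]/[O-:5].CS(=O)(=O)/[CH:1]=[CH:3]/C>>CC(C)[C@H:7]1[S:8][O:5][C@H:3](C)[C@H:1]1S(C)(=O)=O`

The pair shown is made of two reactions of a single class: from left to right as drawn, a 1,3-dipolar cycloaddition of a sulfine (a thiocarbonyl oxide) to an alkene each time.

The one change: where the formyl member has a formyl group on C1, the methylsulfonyl member has a methylsulfonyl group. Left-hand side, each member: two separate molecules. One is the sulfine, with C7 doubly bonded to S8, S8 singly bonded to O5, a formal plus charge on S8, a formal minus charge on O5, and an isopropyl group on C7. The other is an alkene with the C1-C3 double bond, a methyl group on C3 and the changed group on C1. Right-hand side, each member: one uncharged molecule, a ring of five atoms running C7, S8, O5, C3, C1 and back to C7. New on the right in both members are C7-C1 and O5-C3, each joining the two left-hand molecules. C7-S8 drops to a single bond, and C1-C3 drops to a single bond. No atom pair bonded on the left comes apart. The changed group sits directly on C1, an atom whose bonds change, on each side: on the left on an alkene carbon, on the right on a ring carbon bonded to C3 and C7. The formyl member has it joined through its carbonyl carbon, the methylsulfonyl member through its sulfur.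

The four reaction energies are electronic energies, computed for the gas phase; a reaction energy is, for both members, the difference between the separate, relaxed molecules of the two sides, left-hand side subtracted from right-hand side; the structures of reactants and products were optimised once, at B3LYP-D3(BJ)/def2-SVP, and both levels use them; which member has the lower, that is the more negative, reaction energy is said only for differences above 1.0 kcal/mol.

At B3LYP/def2-SVP the reaction energy of the formyl member is -29.1 kcal/mol and that of the methylsulfonyl member -35.7 kcal/mol; the difference comes to 6.6 kcal/mol, and the lower value belongs to the methylsulfonyl member.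

The formyl member has a reaction energy of -39.5 kcal/mol at B3LYP-D3(BJ)/def2-SVP, the methylsulfonyl member one of -49.5 kcal/mol; the difference comes to 10.0 kcal/mol, and the lower value belongs to the methylsulfonyl member.

Run the methylsulfonyl member's reaction forwards and the formyl member's backwards, on paper: the energy of that exchange is the methylsulfonyl member's reaction energy less the formyl member's.

From B3LYP/def2-SVP to B3LYP-D3(BJ)/def2-SVP, -10.4 kcal/mol is the shift of the formyl member's reaction energy and -13.8 kcal/mol that of the methylsulfonyl member's; the difference was -6.6 kcal/mol and becomes -10.0 kcal/mol: a change of 3.4 kcal/mol.

For this class the count runs over 480 pairs, which draw on 376 reactions: signs aside, the median is 9.4 kcal/mol for a reaction energy's shift and 0.5 kcal/mol for a difference's change, and 1.2 kcal/mol bounds the change in eight pairs out of ten; a lower member is named at B3LYP/def2-SVP in 372 pairs; at B3LYP-D3(BJ)/def2-SVP that member stays lower in 347, gives way in none, and the call is too close in 25; that count includes this pair.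

If a further pair from the class is to be judged, carry the difference at B3LYP/def2-SVP over unchanged; eight times out of ten the difference at B3LYP-D3(BJ)/def2-SVP lies within 1.2 kcal/mol of that; the ranking is kept in 347 of 372 ranked pairs; one reaction energy alone shifts by 9.4 kcal/mol in the median, at least double the 0.5 kcal/mol of a difference; the accuracy of either level is not what these counts test.

Held against that rule, this pair's difference changes by 3.4 kcal/mol, outside the rule's 1.2 kcal/mol; at B3LYP/def2-SVP as at B3LYP-D3(BJ)/def2-SVP, the lower reaction energy belongs to the methylsulfonyl member.

How often such an estimate holds was counted on some computed cases of the class; for further cases it may hold less often.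

The def2-SVP basis is too small for the bonds of oxidised sulfur. The reaction energies are better taken from ωB97M-V/def2-TZVP, which on the same geometries gives -31.0 kcal/mol for the formyl member and -35.8 kcal/mol for the methylsulfonyl member.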